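Take this case the way the forecaster took it. It saw the structures, the bonds that change, the level, the medium and the question, and it saw no number from the calculation. You have the same drawing in front of you: `[C@@H]1(N(c2ncccc2C(N1)=O)[C:4]([O:2][C:9](C)([CH3:5])C)=[O:1])c1ccc([N+]([O-])=O)cc1>>[CH2:5]=[C:9](C)C.c1cnc2c(C(N[C@H](N2[C:4](=[O:2])[OH:1])c2ccc(cc2)[N+](=O)[O-])=O)c1`.

The drawing shows a loss of isobutene from a tert-butyl carbamate.

What can you read off the left side? C4 is the carbonyl carbon. It carries O1 as its double-bonded oxygen, O2 as its single-bonded oxygen, and the ring nitrogen. O2 joins C4 to C9, the central carbon of the tert-butyl group. C5 is a methyl carbon on C9, and H5 sits on C5. Now the right side: O1-H5 forms, while C9-O2 and C5-H5 break. C9-C5 rises to a double bond. C4-O1 falls to a single bond, and O2-C4 rises to a double bond.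

How did the forecaster reason from there? The forecaster pictured a concerted step through a cyclic transition state. The forecaster reasoned that the heterolysis of C9-O2 should be well in front of the proton transfer. It expected a transition state like a tertiary carbocation paired with a carboxylate-like fragment. The forecaster reasoned that the three alkyl groups on C9 should stabilise that charge.

And the ring nitrogen? The forecaster argued that its donation into the carbonyl should make O1 more basic. It thought that the pyridine ring and the aminal carbon with its nitroaryl group should weaken that donation. The forecaster reasoned that the same withdrawal should make the departing carbamate a better leaving group. It concluded that these two effects should partly offset each other. In the gas phase the forecaster expected no stabilisation of the charge separation, and it concluded that this should keep the barrier up. C9-O2 was expected to be greatly stretched. C5-H5 was expected to be only moderately stretched, with the proton nearer to carbon than to oxygen.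

Now to the calculation.

The neural network potential OrbMol v2 gave both energies and geometries. The potential approximates ωB97M-V/def2-TZVPD. A small network taught on like steps at the potential's target DFT level adjusted the electronic energies and left the geometries unchanged.

Gas-phase electronic energy is meant, counted from the reactant-side minimum.

How high is the climb? The calculation arrives at an activation barrier of 41.4 kcal/mol. The blind forecast of 40.0 kcal/mol for the barrier was 1.4 kcal/mol too low. Next comes a reaction energy of 14.1 kcal/mol between the path's two minima, where the products remain together as one complex. One initial conformer lies behind the barrier.

What about the bonds themselves? Wiberg bond orders come from GFN2-xTB. Look at the bond that forms. The transition state has a bond order of 0.28 for O1-H5 in the transition structure and an O1-H5 distance of 1.40 Å in the transition structure. The product has O1-H5 measuring 0.98 Å at the product end of the path.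

Around C4, the saddle point shows a bond order of 1.34 for C4-O1 in the transition state and a bond order of 1.52 for O2-C4. The carbon pair of the isobutene comes in with a bond order of 1.38 for C9-C5.

And the bond that breaks at C9? The saddle point gives a bond order of 0.16 for C9-O2. Now compare its lengths: the reactant has C9-O2 measuring 1.47 Å at the reactant end, set beside C9-O2 measuring 2.24 Å at the saddle. The guess of 2.30 Å for C9-O2 was 0.06 Å too long.

One bond remains, the one that gives up H5. Here you find a bond order of 0.53 for C5-H5. Its length in the reactant is a C5-H5 distance of 1.09 Å at the start of the path, against a C5-H5 distance of 1.26 Å in the transition state. The guess of 1.27 Å for C5-H5 was 0.01 Å too long. The electronic energies contain no zero-point energy, while a hydrogen moves in this step.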